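`C[Si](C)(C)/[CH:2]=[CH:7]\[CH:6]=[CH2:5].FC(F)[CH:4]=[O:8]`

I start with the ring of the reacting atoms at the saddle point: six atoms, C2, C7, C6, C5, C4 and O8, in `C[Si](C)(C)/[CH:2]=[CH:7]\[CH:6]=[CH2:5].FC(F)[CH:4]=[O:8]>>C[Si](C)(C)[C@@H:2]1[CH:7]=[CH:6][CH2:5][C@H:4](C(F)F)[O:8]1`. The step drawn here, read from left to right, is a hetero-Diels-Alder reaction of a diene with a heterodienophile.

I read the chain off the left-hand molecule. C2 carries the trimethylsilyl group. Then come C7, C6 and the methylene end, C5. The other molecule brings C4 and O8, and C4 carries the difluoromethyl group. Now the bonds. C5-C4 forms. C2-O8 forms. C6-C7 rises to a double bond. C5-C6 drops to a single bond. C7-C2 drops to a single bond. C4-O8 drops to a single bond. In the product, C2 and C4 are both bonded to O8. That settles the atoms.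

The saddle point in the calculation is exo, with the difluoromethyl group as the reference. It and the minima on both sides were optimised at B3LYP-D3(BJ)/def2-SVP. Every other level is a single point on those structures.

So I have three questions. How high is the barrier at the geometry's own level? What do the other levels give on the same structures? How large is each shift against the geometry's own level?

I need a setting before any energy. The setting, unless another is named: electronic energy, B3LYP-D3(BJ)/def2-SVP, the gas phase, with a barrier measured from the separated molecules.

I begin at the geometry's own level, where the calculation has a barrier of 13.2 kcal/mol above the separated molecules, in electronic energy at B3LYP-D3(BJ)/def2-SVP in the gas phase. Next I drop the dispersion term and keep the basis set. That single point comes to a barrier of 22.8 kcal/mol above the separated molecules, in electronic energy at B3LYP/def2-SVP//B3LYP-D3(BJ)/def2-SVP in the gas phase. Two levels remain, each with another functional and another basis set. The first of the pair brings a barrier of 21.9 kcal/mol above the separated molecules, in electronic energy at M06-2X/def2-TZVP//B3LYP-D3(BJ)/def2-SVP in the gas phase. The second brings a barrier of 24.4 kcal/mol above the separated molecules, in electronic energy at ωB97X-D/def2-TZVP//B3LYP-D3(BJ)/def2-SVP in the gas phase.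

Now the whole step, from the two starting molecules to the ring product. I keep the same order of levels. The geometry's own level has a reaction energy of -34.9 kcal/mol between the separate, relaxed molecules of the two sides, in electronic energy at B3LYP-D3(BJ)/def2-SVP in the gas phase. Dropping the dispersion term leaves a reaction energy of -27.9 kcal/mol between the separate, relaxed molecules of the two sides, in electronic energy at B3LYP/def2-SVP//B3LYP-D3(BJ)/def2-SVP in the gas phase. The next single point has a reaction energy of -34.6 kcal/mol between the separate, relaxed molecules of the two sides, in electronic energy at M06-2X/def2-TZVP//B3LYP-D3(BJ)/def2-SVP in the gas phase. The last one has a reaction energy of -31.7 kcal/mol between the separate, relaxed molecules of the two sides, in electronic energy at ωB97X-D/def2-TZVP//B3LYP-D3(BJ)/def2-SVP in the gas phase.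

That leaves the third question, and I go back to the barrier. I begin with the dispersion term, which has a shift of its own. At B3LYP-D3(BJ)/def2-SVP, in electronic energy, the D3(BJ) dispersion term lowers the barrier, counted from the separated molecules, by 9.6 kcal/mol. Then the two remaining levels, in the order I took them. With B3LYP-D3(BJ)/def2-SVP as the reference, M06-2X/def2-TZVP//B3LYP-D3(BJ)/def2-SVP gives a barrier, counted from the separated molecules, that is 8.7 kcal/mol higher, in electronic energy in the gas phase. With B3LYP-D3(BJ)/def2-SVP as the reference, ωB97X-D/def2-TZVP//B3LYP-D3(BJ)/def2-SVP gives a barrier, counted from the separated molecules, that is 11.2 kcal/mol higher, in electronic energy in the gas phase.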